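`O=[S:8]1(=O)[CH2:2][CH:4]=[C:6](C2CC2)[C@H:7]1c1ccccc1`

The five-membered ring of the reactant holds a sulfur atom, S8, that carries two oxo groups and is bonded to two carbons. These two carbons are unlike: C2 is a methylene group, while C7 bears a phenyl group and one hydrogen. Next to C7 stands C6, which bears a cyclopropyl group and is joined by a double bond to C4, a carbon with one hydrogen. C4 is bonded in turn to C2, and this closes the ring. The step is drawn as `O=[S:8]1(=O)[CH2:2][CH:4]=[C:6](C2CC2)[C@H:7]1c1ccccc1>>O=[S:8]=O.c1ccc(/[CH:7]=[C:6](\C2CC2)[CH:4]=[CH2:2])cc1`.

As drawn, from left to right, this step is a cheletropic loss of sulfur dioxide from a 3-sulfolene to a diene.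

Reading the two sides against each other, C2-S8 breaks and C7-S8 breaks. C2-C4 rises to a double bond, C6-C7 rises to a double bond, and C4-C6 drops to a single bond. The saddle point of this step and the minima on both sides were optimised at B3LYP-D3(BJ)/def2-SVP, and PBE0-D3(BJ)/def2-SVP and ωB97X-D/def2-SVP are single points on those geometries. How high is the barrier to this reorganisation at each of the three levels? How far apart do the levels place it?

Unless something else is named, an energy here is an electronic energy at B3LYP-D3(BJ)/def2-SVP in the gas phase, and a barrier is counted from the reactant at its lowest located minimum. Take the shifts in turn, one level after the other. In electronic energy in the gas phase, the change from B3LYP-D3(BJ)/def2-SVP to PBE0-D3(BJ)/def2-SVP//B3LYP-D3(BJ)/def2-SVP raises the barrier, counted from the reactant at its lowest located minimum, by 7.0 kcal/mol. The remaining level comes next: in electronic energy in the gas phase, the change from B3LYP-D3(BJ)/def2-SVP to ωB97X-D/def2-SVP//B3LYP-D3(BJ)/def2-SVP raises the barrier, counted from the reactant at its lowest located minimum, by 8.7 kcal/mol. Now for the barriers themselves, from the ring with its phenyl and cyclopropyl groups up to the saddle point: on the geometries optimised at B3LYP-D3(BJ)/def2-SVP, the saddle point's and those of the minima on both sides, the barrier in electronic energy above the reactant at its lowest located minimum in the gas phase comes to 16.9 kcal/mol at B3LYP-D3(BJ)/def2-SVP, 23.9 kcal/mol at PBE0-D3(BJ)/def2-SVP and 25.6 kcal/mol at ωB97X-D/def2-SVP.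

A further question concerns the two ends of the step. What separates the ring from the two molecules that leave it, sulfur dioxide and the open diene? For the reactant `O=S1(=O)CC=C(C2CC2)[C@H]1c1ccccc1` and the products `O=S=O` and `C=C/C(=C/c1ccccc1)C1CC1`, the calculation gives a 9.0 kcal/mol reaction energy in electronic energy between the separate, relaxed molecules of the two sides at B3LYP-D3(BJ)/def2-SVP in the gas phase. Beside it stands a 19.9 kcal/mol reaction energy in electronic energy between the separate, relaxed molecules of the two sides at PBE0-D3(BJ)/def2-SVP//B3LYP-D3(BJ)/def2-SVP in the gas phase. The third value is a 13.1 kcal/mol reaction energy in electronic energy between the separate, relaxed molecules of the two sides at ωB97X-D/def2-SVP//B3LYP-D3(BJ)/def2-SVP in the gas phase.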